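`C/[N:6]=[CH:1]/[CH:7]=[C:5](/c1ccco1)[O:9][SiH:2](C)C>>C[N:6](/[CH:1]=[CH:7]\[C:5](c1ccco1)=[O:9])[SiH:2](C)C`

`CC/[C:5](=[CH:7]/[CH:1]=[N:6]/C)[O:9][SiH:2](C)C>>CC[C:5](/[CH:7]=[CH:1]\[N:6](C)[SiH:2](C)C)=[O:9]`

Taken from left to right as drawn, each of the two reactions is a 1,5-shift of a silyl group from oxygen to nitrogen.

One thing differs between the two structures: the group on C5, a 2-furyl group in the 2-furyl member and an ethyl group in the ethyl member. The left-hand side of each member is an open chain running from O9 through C5, C7 and C1 to N6, with a dimethylsilyl group on O9 and a methyl group on N6. Its double bonds are C7-C5 and N6-C1. The right-hand side has the same chain, now with the dimethylsilyl group on N6 and with O9 as a ketone oxygen on C5. In both members, the right-hand side has the new bond N6-Si2 and has lost O9-Si2. Along the chain, N6-C1 drops to a single bond, C1-C7 rises to a double bond, C7-C5 drops to a single bond and C5-O9 rises to a double bond. On each side, the 2-furyl group of the one member and the ethyl group of the other stand directly on C5, an atom whose bonds change. That places them next to O9 and C7.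

Reactants and products keep the structures optimised at B3LYP-D3(BJ)/def2-SVP, where their harmonic frequencies are computed as well; lower means more negative or less positive, and a lower member is named only where the two differ by more than 1.0 kcal/mol; the reaction energies compared come from the single level B3LYP-D3(BJ)/def2-SVP, for the gas phase; one definition serves both members: right-hand side less left-hand side, taken between the reactant and the product, each at its lowest located minimum; in the free energies the temperature is 298.15 K and each molecule is an ideal gas at 1 atm.

For the reaction energy in electronic energy the calculation returns 0.7 kcal/mol for the 2-furyl member and -1.5 kcal/mol for the ethyl member: the ethyl member is lower in reaction energy by 2.2 kcal/mol.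

In free energy, 0.9 kcal/mol is computed as the reaction energy of the 2-furyl member, -1.5 kcal/mol as that of the ethyl member, so that the ethyl member lies 2.4 kcal/mol lower.

Run the ethyl member's reaction forwards and the 2-furyl member's backwards, on paper: the energy of that exchange is the ethyl member's reaction energy less the 2-furyl member's.

The 2-furyl member's reaction energy shifts by +0.2 kcal/mol between electronic energy and free energy; the ethyl member's shifts by 0.0 kcal/mol; the difference reads -2.2 kcal/mol in electronic energy and -2.4 kcal/mol in free energy and so changes by 0.2 kcal/mol.

For this class the count runs over 32 pairs, which draw on 35 reactions: a reaction energy shifts by 1.3 kcal/mol in the median, a difference by 0.2 kcal/mol (sizes only); eight in ten differences change by 0.6 kcal/mol at most; of 20 pairs with a lower member in electronic energy, that member is still the lower in free energy in 17, the other one in none, and the call is too close in 3; the pairs counted for the class include this pair.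

On a further pair from this class, estimate the difference in free energy by the one in electronic energy; eight times out of ten the two lie within 0.6 kcal/mol; the ranking is kept in 17 of 20 ranked pairs; one reaction energy alone shifts by 1.3 kcal/mol in the median, at least double the 0.2 kcal/mol of a difference; agreement between the two settings is counted; the accuracy of the harmonic treatment is a separate matter.

For this pair the rule is off by 0.2 kcal/mol, a miss within the 0.6 kcal/mol that covers eight pairs in ten; and the ethyl member keeps the lower reaction energy from electronic energy to free energy.

How often such an estimate holds was counted on some computed cases of the class; for further cases it may hold less often.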